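A forecaster working blind had the structures, the bonds that change, the level and the medium before it, and no number of the calculation. The step as drawn runs `CC[C@@H]1[C@@H]([N+](=O)[O-])[C@@H:5]2[CH:7]=[CH:3][C@H:1]1[N:8]=[N:2]2>>CC[C@@H]1[C@@H]([N+](=O)[O-])[CH:5]=[CH:7][CH:3]=[CH:1]1.[N:8]#[N:2]`. As drawn, from left to right, this step is a retro-Diels-Alder loss of dinitrogen from the bicyclic adduct of an azine and an alkene. A six-membered carbon ring holds the double bond C7-C3, the ethyl group stands on the carbon next to C1, and the nitro group stands on the carbon next to C5. The bridge of N8 and N2 spans C1 and C5, and this bridge leaves: C1-N8 and N2-C5 break. In the ring, C1-C3 and C5-C7 rise to double bonds while C7-C3 drops to a single bond, and in the bridge N8-N2 rises to a triple bond.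

The forecaster reasoned that the departure of so stable a small molecule and the conjugation gained in the product would release much energy, and that the transition state should therefore come early. It expected both carbon-nitrogen bonds to be stretched only moderately at the transition state. The nitro group should favour N2-C5 slightly by induction, and the forecaster expected that bond to be a little longer than C1-N8. The forecaster judged that a rigid bicyclic azo compound would have to lengthen those bonds before the stabilisation of the separating fragments set in, and it concluded that this cost would fix the height of the barrier.

The calculation starts from a reactant minimum with C1-N8 at 1.52 Å at the reactant end of the path and N2-C5 at 1.53 Å. The saddle point on the way to the products has a single imaginary frequency of 495i cm-1 and C1-N8 at 1.79 Å at the transition state. The forecast of 1.92 Å for C1-N8 proved 0.13 Å too long, which counts as a hit. On the other side of the bridge stands N2-C5 at 1.83 Å. The forecast of 1.96 Å for N2-C5 proved 0.13 Å too long, which counts as a hit. N2-C5 at the transition state, 1.83 Å, is longer than C1-N8, 1.79 Å. The mode that carries the molecule across the saddle point engages both of these bonds: of the stretching of the two breaking bonds in the imaginary mode, C1-N8 makes up 46%.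

The bond orders are of Wiberg's kind, in the IAO basis and the charges are IAO charges, at B3LYP-D3(BJ)/def2-SVP. How far have the bonds come at the saddle point? The two bonds that break carry a C1-N8 bond order of 0.61 at the transition state and an N2-C5 bond order of 0.59. Within the bridge there is an N8-N2 bond order of 2.32. The ring shows a C1-C3 bond order of 1.24, a C5-C7 bond order of 1.24 and a C7-C3 bond order of 1.60. Along the path the bonds change in one stage, and along the path N2-C5 and C1-N8 change together. Measured against the two ends of the path, C1-N8 has made 34% of its change in bond order at the transition state, and N2-C5 has made 36% of its change in bond order. N2-C5 and C1-N8 are about equally far along at the transition state. The two breaking bonds have made 35% of their change in bond order on average at the transition state. The blind forecast that the transition state would be early holds: the saddle point is early.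

The atoms of the breaking bonds can be followed as well. On the nitrogen side the reactant has a charge of -0.09 e on N8 at the reactant end of the path and a charge of -0.10 e on N2. The saddle point has a charge of -0.06 e on N8 at the transition state and a charge of -0.08 e on N2. On the carbon side the reactant has a charge of -0.06 e on C1 at the reactant end of the path and a charge of -0.06 e on C5. The saddle point has a charge of -0.07 e on C1 at the transition state and a charge of -0.08 e on C5.

What remains is the energy of the step. Energies are given in electronic energy with zero-point energy at ωB97M-V/def2-TZVP//B3LYP-D3(BJ)/def2-SVP in the gas phase and a barrier is counted from the minimum at the reactant end of the path, unless something else is named. Between the two ends the calculation has a reaction energy of -43.6 kcal/mol between the minima at the two ends of the path, in electronic energy with zero-point energy at ωB97M-V/def2-TZVP//B3LYP-D3(BJ)/def2-SVP in the gas phase. For the climb to the saddle point, with the saddle point and the minima on both sides kept as optimised at B3LYP-D3(BJ)/def2-SVP, the barrier in electronic energy with zero-point energy above the minimum at the reactant end of the path in the gas phase comes to 4.2 kcal/mol at B3LYP-D3(BJ)/def2-SVP, 3.6 kcal/mol at B3LYP/6-31G(d), 6.3 kcal/mol at M06-2X/6-311+G(d,p), 7.7 kcal/mol at PBE0-D3(BJ)/def2-SVP and 7.5 kcal/mol at ωB97M-V/def2-TZVP. The blind forecast of 31.0 kcal/mol for the barrier in electronic energy with zero-point energy above the minimum at the reactant end of the path at ωB97M-V/def2-TZVP//B3LYP-D3(BJ)/def2-SVP in the gas phase proved 23.5 kcal/mol too high.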